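Reacting atoms and their neighbours, as drawn: `C[N+:4](C)([O-:3])[CH2:6][C:8]#[C:5]c1ccccc1Cl>>C[N:4](C)[O:3][C:5](c1ccccc1Cl)=[C:8]=[CH2:6]`.

The step drawn here, read from left to right, is a [2,3] shift of propargylamine N-oxides to O-allenyl hydroxylamines.

On the left, N4 carries a formal positive charge and four substituents: two methyl groups, the oxide oxygen O3 with its formal negative charge, and the methylene carbon C6. C6 is bonded to the alkyne carbon C8, and the triple bond runs from C8 to C5. C5 bears the aryl ring, a phenyl ring with chlorine on the ring carbon next to the one attached to C5. Now the changes. The new bond is C5-O3, which puts the oxygen on the aryl-bearing alkyne carbon. C6-N4 breaks. On the right, N4 is neutral, and its only link to the carbon framework runs through O3. C8-C6 rises to a double bond, and C5-C8 goes from triple to double as drawn. That makes C5, C8 and C6 an allene, with C8 in the middle and C6 as a methylene end. Neither formal charge is left in the product.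

A barrier is counted from the reactant at its lowest located minimum; the barriers told here are electronic energies, all at B3LYP-D3(BJ)/def2-SVP; a solvent model enters by single points alone, on the geometries optimised in the gas phase.

This step's barrier stands at 15.0 kcal/mol in the gas phase and at 17.4 kcal/mol in a conductor-like polarizable continuum model of toluene: a change of +2.4 kcal/mol.

Across the 36 steps counted in this class, a median shift of +1.6 kcal/mol is found, and a span of +1.1 kcal/mol to +2.5 kcal/mol for eight of ten; this step is one of the counted; it lies within that span.

When a further step of the class is taken up, the class's rule gives that step's barrier in the conductor-like model of toluene as the one in the gas phase plus 1.6 kcal/mol; the margin on that is 0.9 kcal/mol (so far does the span reach from its median); no error of a continuum model is in that margin, only the spread of the shift; more than half of the median shift is margin here (0.9 kcal/mol of 1.6 kcal/mol): the direction carries to a further step, the size much less so.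

For the step at hand, 15.0 kcal/mol plus 1.6 kcal/mol gives 16.6 kcal/mol, beside 17.4 kcal/mol computed in the conductor-like model of toluene; the gap, 0.8 kcal/mol, lies inside the margin; with nothing added the gap would be 2.4 kcal/mol. With the geometries unchanged, a better level, ωB97M-V/def2-TZVP, gives this step a gas-phase barrier of 24.9 kcal/mol.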